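`O[CH:7]=[O:8].C=[CH:6][O:2]N`

O2-C7 and C6-O8 have to form, C6-O2 has to break, and C7-O8 drops to a single bond. All of this happens among four atoms: C6, O2, C7 and O8 make up a ring of four atoms at the transition state. In the hydrogen member the step is `O[CH:7]=[O:8].C=[CH:6][O:2]N>>C=[CH:6][O:8][CH:7](O)[O:2]N`, and in the hydroxy member it is `O[C:7](O)=[O:8].C=[CH:6][O:2]N>>C=[CH:6][O:8][C:7](O)(O)[O:2]N`.

One group separates the two. C7 carries a hydrogen in `[O:8]=[CH:7]O`, and a second hydroxy group stands in its place in `[O:8]=[C:7](O)O`. The other partner, `C=CON`, is the same in both. C7 is an atom that gains a bond, and it also holds the double bond to O8. The change therefore sits directly on a reacting atom.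

Three questions are open. What does the change do to the barrier? What does it do to the bonds and atoms of the ring at the transition state? And where does each member end?

The barrier comes first. For all energies here, barriers are counted from the complex of the two partners; unless something else is named they are given in electronic energy, in the gas phase, at ωB97M-V/def2-TZVP//B3LYP-D3(BJ)/def2-SVP. From the hydrogen member to the hydroxy member the barrier in electronic energy above the complex of the two partners at ωB97M-V/def2-TZVP//B3LYP-D3(BJ)/def2-SVP in the gas phase goes up by 5.2 kcal/mol, from 65.9 kcal/mol to 71.1 kcal/mol.

Next come the two transition states. For the charges below, the charges are IAO charges and the bond orders are of Wiberg's kind, in the IAO basis, at B3LYP-D3(BJ)/def2-SVP. As for the position of the saddle point on the path, the transition state is central in both members.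

The group stands on C7, and the new bond at C7 is O2-C7. How long is it in each member? C7-O2 at the transition state of the hydroxy member, 1.67 Å, is longer than O2-C7 at the transition state of the hydrogen member, 1.63 Å.

The other new bond, C6-O8, starts from O8, a neighbour of C7. What is its length in the pair? C6-O8 at the transition state of the hydrogen member, 1.82 Å, is longer than O8-C6 at the transition state of the hydroxy member, 1.77 Å.

How do the two new bonds stand within each member? O2-C7 at the transition state of the hydrogen member, 1.63 Å, is shorter than C6-O8, 1.82 Å, and C7-O2 at the transition state of the hydroxy member, 1.67 Å, is shorter than O8-C6, 1.77 Å.

What of C6-O2, the bond that breaks, and of the atoms O8 and C6? The two members are about the same in the C6-O2 distance, the charge on O8 and the charge on C6, all at the transition state. Inside the hydrogen member, C6-O2 can also be set beside the new bond at O8: C6-O8 at the transition state of the hydrogen member, 1.82 Å, is longer than C6-O2, 1.74 Å.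

The charges at the remaining two ring atoms differ between the members. At C7, where the group stands, the charge on C7 at the transition state of the hydroxy member, 0.71 e, is more positive than that at the transition state of the hydrogen member, 0.45 e. O2 is bonded to C6 in the reactant and to C7 in the product, and at this atom the charge on O2 at the transition state of the hydroxy member, -0.26 e, is more negative than that at the transition state of the hydrogen member, -0.23 e.

Where does the step end, once the ring has opened again to the drawn product? The reaction energy in electronic energy between the minima at the two ends of the path at ωB97M-V/def2-TZVP//B3LYP-D3(BJ)/def2-SVP in the gas phase for the hydroxy member, 11.8 kcal/mol, is higher than that for the hydrogen member, 1.8 kcal/mol.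

One further pair of barriers comes from the method that produced the geometries. The calculation has a 67.4 kcal/mol barrier in electronic energy above the complex of the two partners at B3LYP-D3(BJ)/def2-SVP in the gas phase for the hydrogen member. Beside it stands a 72.2 kcal/mol barrier in electronic energy above the complex of the two partners at B3LYP-D3(BJ)/def2-SVP in the gas phase for the hydroxy member.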